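Start with the groups on the reacting atoms, as the drawing gives them: `CS[CH:4]=[C:6]=O.C1[CH:9]=[CH:7]1>>CS[C@@H:4]1[C:6](=O)[C@H:9]2C[C@@H:7]12`. The step drawn here, read from left to right, is a [2+2] cycloaddition of a ketene with an alkene to a cyclobutanone.

What is the ketene here? It is `CS[CH:4]=[C:6]=O`, two carbons and an oxygen joined by two double bonds in a row. C4 is its end carbon: it bears one hydrogen and a methylthio group, whose sulfur is bonded directly to C4. C6 is the middle carbon: it bears the oxygen and is bonded to C4. And the alkene? It is cyclopropene, `C1[CH:9]=[CH:7]1`, a ring of three carbons. C9 and C7 are the two doubly bonded ring atoms, each with one hydrogen, and the third ring atom, a methylene carbon, is bonded to both of them.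

Which bonds change? Follow the labels. C4-C7 forms between the sulfur-bearing carbon and one alkene carbon, and C6-C9 forms between the middle carbon of the ketene and the other alkene carbon. C4-C6 drops to a single bond, and C9-C7 drops to a single bond. The carbon-oxygen double bond stays as drawn, and the sulfur stays on its carbon.

What is new in the product, `CS[C@@H:4]1[C:6](=O)[C@H:9]2C[C@H:7]21`? You now have a four-membered ring of C4, C6, C9 and C7, with the carbonyl group at C6. That ring shares the C9-C7 bond with the three-membered ring kept from cyclopropene. C4 now bears the methylthio group and its hydrogen on a ring carbon, and C4, C9 and C7 are each drawn as stereocentres.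

Both barriers are electronic energies in the gas phase, counted from the separated molecules, on geometries from B3LYP-D3(BJ)/def2-SVP. This step's barrier is 17.2 kcal/mol at B3LYP/def2-SVP and 11.8 kcal/mol at B3LYP-D3(BJ)/def2-SVP: it moves by -5.4 kcal/mol. Among the 86 steps of its class computed alike the median move is -6.1 kcal/mol; between -7.0 kcal/mol and -5.3 kcal/mol lie eight of ten: this step lies inside that span. In eight of ten or more of these steps the class's median, added to the barrier at B3LYP/def2-SVP, gave the barrier at B3LYP-D3(BJ)/def2-SVP to within 0.9 kcal/mol: on a next step of the class computed alike allow for that much. This step's own sum, 11.1 kcal/mol, misses its barrier at B3LYP-D3(BJ)/def2-SVP by 0.7 kcal/mol: within the allowance.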